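`FC(F)(F)[C:5]([CH:1]=[CH2:3])=[CH2:2].CN(C)C(=O)C[CH:4]=[O:8]`

Look first at what sits on and next to the reacting atoms. Every member uses one diene, `FC(F)(F)[C:5]([CH:1]=[CH2:3])=[CH2:2]`, a chain of four carbons with C2 and C3 as its two end carbons. C5 carries the trifluoromethyl group and is bonded to C2, and its neighbour C1 bears a hydrogen and is bonded to C3. The other reactant is an aldehyde, with C4 as the carbonyl carbon and O8 as its oxygen. For the dimethylcarbamoyl member the reaction as drawn is `FC(F)(F)[C:5]([CH:1]=[CH2:3])=[CH2:2].CN(C)C(=O)C[CH:4]=[O:8]>>CN(C)C(=O)C[C@@H:4]1[CH2:2][C:5](C(F)(F)F)=[CH:1][CH2:3][O:8]1`.

Two bonds form, C2-C4 and C3-O8, and they close a ring of six atoms that holds O8. C5-C1 rises to a double bond, C2-C5 drops to a single bond, C1-C3 drops to a single bond and C4-O8 drops to a single bond.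

What differs is the group on the carbon next to C4, a methylene in every aldehyde. The aldehyde `O=CCF` has a single fluorine straight on that carbon. In `CN(C)C(=O)CC=O` that carbon bears the dimethylcarbamoyl group, an amide joined through its own carbonyl carbon. The remaining three carry a ring there: `O=CCc1ccc(F)cc1` with 4-fluorophenyl, `O=CCc1ccc(Br)cc1` with 4-bromophenyl and `O=CCc1cccnc1` with 3-pyridyl. The drawn structures give three sets: one halogen, one amide and three rings.

From these structures the forecaster reasoned that the barrier would depend on the pull of the group on C4 and on the contact that a polarizable group could make with the diene. The forecaster expected that the single fluorine would pull hardest and give the lowest barrier. It thought that the dimethylcarbamoyl group would come second, with a pull through its own carbonyl and added contact from its size. The forecaster judged that the three rings would be weaker pullers and would differ by small amounts. Among them the 4-bromophenyl group should be the most polarizable, and it should come first of the rings. The 3-pyridyl ring would come next, since it should pull harder than a phenyl but be less polarizable than the brominated ring. The 4-fluorophenyl group should pull weakly and add little polarizability, and it should have the highest barrier.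

Now for the numbers. Energies are given in electronic energy at ωB97M-V/def2-TZVP//B3LYP-D3(BJ)/def2-SVP in the gas phase and a barrier is counted from the separated molecules, unless something else is named. The blind forecast that the barriers would rise in the order the fluoro member, the dimethylcarbamoyl member, the 4-bromophenyl member, the 3-pyridyl member and the 4-fluorophenyl member holds as far as the calculation tells them apart: in rising order of the barrier in electronic energy above the separated molecules at ωB97M-V/def2-TZVP//B3LYP-D3(BJ)/def2-SVP in the gas phase: the dimethylcarbamoyl member, 21.7 kcal/mol, and the fluoro member, 22.2 kcal/mol, about the same; the 4-bromophenyl member, 23.7 kcal/mol, and the 3-pyridyl member, 23.8 kcal/mol, and the 4-fluorophenyl member, 23.8 kcal/mol, about the same. Across the five aldehydes the calculation covers a range of 2.1 kcal/mol between the lowest and the highest value of the barrier in electronic energy above the separated molecules at ωB97M-V/def2-TZVP//B3LYP-D3(BJ)/def2-SVP in the gas phase in the series.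

What about the reaction energies of the five ring closures? Ring closure comes with a reaction energy of -32.2 kcal/mol in electronic energy between the separate, relaxed molecules of the two sides at ωB97M-V/def2-TZVP//B3LYP-D3(BJ)/def2-SVP in the gas phase for the dimethylcarbamoyl member. Next stands a reaction energy of -33.0 kcal/mol in electronic energy between the separate, relaxed molecules of the two sides at ωB97M-V/def2-TZVP//B3LYP-D3(BJ)/def2-SVP in the gas phase for the fluoro member. Among the rings the calculation has a reaction energy of -31.1 kcal/mol in electronic energy between the separate, relaxed molecules of the two sides at ωB97M-V/def2-TZVP//B3LYP-D3(BJ)/def2-SVP in the gas phase for the 4-bromophenyl member. Beside it stands a reaction energy of -32.0 kcal/mol in electronic energy between the separate, relaxed molecules of the two sides at ωB97M-V/def2-TZVP//B3LYP-D3(BJ)/def2-SVP in the gas phase for the 4-fluorophenyl member. The third ring comes with a reaction energy of -32.3 kcal/mol in electronic energy between the separate, relaxed molecules of the two sides at ωB97M-V/def2-TZVP//B3LYP-D3(BJ)/def2-SVP in the gas phase for the 3-pyridyl member.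

And the distance across the forming carbon-oxygen bond? In rising order of the length of C3-O8 at the transition state: the 3-pyridyl member, 1.98 Å, and the 4-bromophenyl member, 1.98 Å, and the 4-fluorophenyl member, 1.98 Å, and the dimethylcarbamoyl member, 1.98 Å, about the same; the fluoro member, 2.03 Å.

Bond orders come next, and bond orders are Wiberg bond orders in the IAO basis, at B3LYP-D3(BJ)/def2-SVP. The transition state is central in all five members. The two forming bonds have made 43% of their change in bond order on average at the transition state of the dimethylcarbamoyl member. The two forming bonds have made 41% of their change in bond order on average at the transition state of the fluoro member. Among the rings, the two forming bonds have made 41% of their change in bond order on average at the transition state of the 4-bromophenyl member, the two forming bonds have made 41% of their change in bond order on average at the transition state of the 4-fluorophenyl member and the two forming bonds have made 41% of their change in bond order on average at the transition state of the 3-pyridyl member. Bond by bond, C2-C4 has covered 46% of the way to its product bond order at the transition state of the dimethylcarbamoyl member, and C3-O8 has covered 40% of the way to its product bond order. The same two bonds read this way in the aldehyde with the fluorine: C2-C4 has covered 45% of the way to its product bond order at the transition state of the fluoro member, and C3-O8 has covered 36% of the way to its product bond order.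

How evenly do the two new bonds change? The three rings come with a synchronicity of 0.93 at the transition state of the 4-bromophenyl member, a synchronicity of 0.93 at the transition state of the 4-fluorophenyl member and a synchronicity of 0.93 at the transition state of the 3-pyridyl member. The remaining two aldehydes show a synchronicity of 0.92 at the transition state of the dimethylcarbamoyl member and a synchronicity of 0.89 at the transition state of the fluoro member.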